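`[O:2]=[CH2:7].C/[N:6]=[CH:5]\[NH:3]N`

The reacting atoms close a ring of six at the transition state: O2, C7, H3, N3, C5 and N6. Formaldehyde, `[O:2]=[CH2:7]`, supplies O2 and C7. The other four atoms come from `C/[N:6]=[CH:5]\[NH:3]N`, in which N3 carries H3 and an amino group, C5 sits between the two nitrogens, and N6 carries a methyl group. The product is `C[N:6]([O:2][CH3:7])/[CH:5]=[N:3]/N`.

What has to happen to the bonds can be read off these drawings. C7-H3 forms, so the carbonyl carbon ends as the methyl of a methoxy group. N6-O2 forms and ties that group to the nitrogen. N3-H3 breaks. Within the chain of nitrogen, carbon and nitrogen the double bond changes sides: C5-N3 rises to a double bond, N6-C5 drops to a single bond. C7-O2 drops to a single bond as well.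

Three questions are open. Does the hydrogen travel while oxygen and nitrogen join, or do these events come one after the other? Where on the path does the transition state lie? How high is the barrier?

Two conventions are needed for what comes next. Throughout, by bond order is meant the Wiberg bond order in the IAO basis. Also, energies are given in electronic energy at B3LYP-D3(BJ)/def2-SVP in the gas phase, unless something else is named, and a barrier is counted from the complex of the two partners.

The place to look at on the reactant side of the path is H3, held between N3 and C7, with the distance from O2 to N6 beside it. In the calculation, at 24% of the stretch of the path in which the bonds change the electronic energy at B3LYP-D3(BJ)/def2-SVP in the gas phase is 47.0 kcal/mol above the complex of the two partners, with C7-H3 at 1.42 Å (bond order 0.36), N6-O2 at 2.17 Å (0.17), N3-H3 at 1.33 Å (0.51).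

Where is the saddle point relative to this? On the computed path the transition state comes at 35% of the stretch of the path in which the bonds change.

How do the three bonds stand there against each other? For the new bond to nitrogen, at the transition state, N6-O2 is less advanced than C7-H3.

Beyond the saddle point the thing to watch is the contact of O2 and N6, and what remains between N3 and H3. Further on, at 74% of the stretch of the path in which the bonds change the electronic energy at B3LYP-D3(BJ)/def2-SVP in the gas phase is 42.1 kcal/mol above the complex of the two partners, with C7-H3 at 1.11 Å (bond order 0.88), N6-O2 at 1.77 Å (0.69), N3-H3 at 1.92 Å (0.06).

What, then, is the sequence over the whole path? As for the hydrogen's new bond and the link of oxygen to nitrogen, along the path N6-O2 lags behind C7-H3. Set against the bond that gives up the hydrogen, along the path N6-O2 lags behind N3-H3. On the course as a whole, the path runs in one stage.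

There remains the height of the top. The path's own level yields a barrier in electronic energy above the complex of the two partners at B3LYP-D3(BJ)/def2-SVP in the gas phase that comes to 50.8 kcal/mol. A single-point energy on the same geometries yields a barrier in electronic energy above the complex of the two partners at ωB97M-V/def2-TZVP//B3LYP-D3(BJ)/def2-SVP in the gas phase that comes to 62.8 kcal/mol.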